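The step runs as drawn: `[Pd+:2]<-1(<-[P:5](c2ccccc2)(CC[P:1]1(c1ccccc1)c1ccccc1)c1ccccc1)[C@H:3](C(OC)=O)[CH2:6]c1cc2c(c(c1)-c1cc(ccc1)N)NCNS2(=O)=O>>[PdH+:2]<-1<-2(<-[P:1](c3ccccc3)(c3ccccc3)CC[P:5]2(c2ccccc2)c2ccccc2)<-[CH:3](C(=O)OC)=[CH:6]1c1cc(c2c(S(NCN2)(=O)=O)c1)-c1cccc(c1)N`

At one end of this drawing an aminophenyl ring sits on a benzene ring, which is fused to a six-membered ring holding a sulfonyl group and two nitrogen atoms. That benzene ring carries C6, C6 bonds to C3, and C3 carries a methyl ester and bonds to Pd2. What happens here is the loss of a beta hydrogen from a cationic palladium alkyl to the metal. At the start Pd2 holds bis(diphenylphosphino)ethane. The source of both geometries and energies is OrbMol v2, which is a neural network potential. At the start H6 and C6 are held by Pd2 in an agostic contact that is not drawn. By the drawing, Pd2-H6 forms, and C6-H6 breaks; C6 joins Pd2 as part of the bound alkene. This is one step of the cycle, from a complex treated as already formed.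

The forecaster, given the drawing, the type of step and a note on the start but no number, judged the start to be a tightly held agostic cation, its C6-H6 bond already stretched toward the electron-poor metal and much of the cost of reaching the saddle point already paid. Only a short transfer of H6 from C6 to Pd2 remained, within a compact ring, and the barrier was taken to be low. The chelating diphosphine was thought to keep the square plane rigid, with no ligand needing to leave, yet it put the new hydride opposite P5, where two strong donors competed across the metal and pushed the end uphill. The ester on C3 was judged to make the alkene electron-poor, helping back-donation but weakening donation to the cation, while the aryl group on C6 offered some relief by conjugating with the new double bond and the benzylic C6-H6 bond was thought relatively weak. The remote sulfonyl ring and aminobiaryl were counted as mild electronic spectators. The hydride alkene complex was placed only a little uphill of the agostic form, and with a shallow well at the end the saddle point was judged fairly late, with Pd2-H6 almost at its final hydride length and C6-H6 well stretched.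

OrbMol v2 was fitted to ωB97M-V/def2-TZVPD; a small network taught at this level on similar steps corrected its electronic energies. The system is a singly charged cation, taken without a counterion. Barriers start from the starting form, as gas-phase electronic energy. The path crosses a saddle point 5.2 kcal/mol above the start. A single initial conformer lies behind the barrier. The guess of 6.0 kcal/mol for the barrier came out 0.8 kcal/mol too high. The end lies 2.5 kcal/mol above the start; for the end minus the start the guess was 4.0 kcal/mol, 1.5 kcal/mol too high. One barrier of the step, forward or back, is near the error of the method. Electronic energies contain no zero-point energy, while a hydrogen moves in this step.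

The geometry of the transfer comes next. At the start C6-H6 is 1.18 Å, at the saddle point 1.72 Å; for C6-H6 at the saddle the forecast stood at 1.50 Å, 0.22 Å too short. Pd2-H6 moves from 1.59 Å at the saddle point to 1.57 Å at the end; the guess for Pd2-H6 in the transition state, 1.62 Å, lay 0.03 Å too long. Pd2-C6 is 2.31 Å at the start and 2.27 Å in the transition structure. Pd2-C3 is 2.06 Å at the start, 2.16 Å at the saddle and 2.29 Å at the end. C3-C6 goes from 1.50 Å at the start to 1.41 Å in the transition structure and to 1.37 Å at the end. Pd2-P5 reads 2.32 Å in the transition state, against 2.25 Å at the start and 2.36 Å at the end. Pd2-P1 is 2.27 Å at the saddle point, against 2.32 Å at the start and 2.24 Å at the end. At the saddle point the angle P1-Pd2-H6 is 91°, at the end 80°. On Pd2, C3 lies opposite P1 at the start and the former H6 opposite P5 at the end; forms with the ligands rearranged were left out. The bound alkene ends with its two groups on opposite sides of the double bond.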